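`CC[C-:8]([N+:9](C)=[CH2:10])[CH:2]=[C:4](C)[CH3:5]>>CC/[C:8]([N:9](C)[CH3:10])=[CH:2]/[C:4](C)=[CH2:5]`

`C[N+:9](=[CH2:10])[C-:8](C1OCCO1)[CH:2]=[C:4](C)[CH3:5]>>C[N:9]([CH3:10])/[C:8](C1OCCO1)=[CH:2]\[C:4](C)=[CH2:5]`

As drawn, from left to right, either reaction is a [1,6] shift of hydrogen from a methyl group, cis to the dipole on the far carbon of the vinyl group, to the methylene end of a vinyl azomethine ylide, giving an N-methyl-1-aminodiene.

What stays the same in both reactions is the reacting frame. Each reactant carries a formal negative charge on C8 and a formal positive charge on N9. N9 bears a methyl group and is double-bonded to the methylene carbon C10. C8 is also bonded to C2, and C2 is double-bonded to C4, which bears two methyl groups, one of them the carbon C5 that holds H5. In the same step, the C5-H5 bond breaks and the H5-C10 bond forms. As drawn, C4-C2 drops to a single bond, N9-C10 drops to a single bond, and C2-C8 and C5-C4 each rise to a double bond. The formal charges are gone in the products, which are dienes with a dimethylamino group on C8.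

The one group that is changed stands on C8: an ethyl group in the ethyl member, a 1,3-dioxolan-2-yl group in the 1,3-dioxolan-2-yl member. That second group is a five-membered ring of three carbons and two oxygens, attached through the carbon that lies between the oxygens. C8 is an atom of the C2-C8 bond, next to N9 and two bonds from C10.

The numbers compared are barriers at B3LYP-D3(BJ)/def2-SVP in the gas phase; gaps of 1.0 kcal/mol or less are left uncalled; a barrier means, for both members, the height above the reactant at its lowest located minimum; both kinds of energy are computed on one set of geometries, optimised at B3LYP-D3(BJ)/def2-SVP, with the harmonic frequencies from there; the zero-point-corrected energy is the electronic energy plus the zero-point energy of the harmonic vibrations. In electronic energy, the ethyl member has a barrier of 5.7 kcal/mol and the 1,3-dioxolan-2-yl member one of 7.2 kcal/mol; between the two lies a gap of 1.5 kcal/mol, the ethyl member being the lower. The barriers in the zero-point-corrected energy are 3.5 kcal/mol for the ethyl member and 5.1 kcal/mol for the 1,3-dioxolan-2-yl member; between the two lies a gap of 1.6 kcal/mol, the ethyl member being the lower. From electronic energy to the zero-point-corrected energy the ethyl member's barrier moves by -2.2 kcal/mol and the 1,3-dioxolan-2-yl member's by -2.1 kcal/mol: the gap (the 1,3-dioxolan-2-yl member's barrier less the ethyl member's) goes from +1.5 kcal/mol to +1.6 kcal/mol and so moves by 0.1 kcal/mol. Taking the counted pairs of the class together, 80 pairs of 81 reactions, by size, the median move is 1.5 kcal/mol for a barrier and 0.2 kcal/mol for a gap, and eight gaps of ten move by 0.4 kcal/mol or less; of the 42 pairs with a called gap in electronic energy the order is the same in the zero-point-corrected energy for 34, the other way round for none and too close to call for 8; this pair is among those counted. Turning to a further pair of the class, the gap in the zero-point-corrected energy is estimated as the gap in electronic energy, plus or minus 0.4 kcal/mol in eight cases of ten; a barrier by itself moves by 1.5 kcal/mol in the median, at least twice as far as a gap (0.2 kcal/mol); these numbers leave aside how near the harmonic treatment comes to the truth. This pair's own move of the gap, 0.1 kcal/mol, lies within the 0.4 kcal/mol that covers eight cases of ten; the pair's order holds: the ethyl member has the lower barrier in electronic energy and in the zero-point-corrected energy.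

How often such an estimate holds was counted on some computed cases of the class; for further cases it may hold less often.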